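How high is the barrier for turning the amide in this molecule about its carbon-nitrogen bond? Here is the drawing: `c1(C#Cc2cn([C@@H](C[C@H]3O[C@@H]([C@H:8]([C:3]([N:1]([CH2:6][c:4]4cccc[cH:2]4)[CH3:5])=[O:7])C)CC3)C)nn2)ccc(OC)cc1`. The carbonyl carbon C3 holds O7, N1 and the branched carbon C8, which bears a methyl group and the oxygen ring. N1 holds the methyl carbon C5 and the benzyl carbon C6, and a side chain leads from the oxygen ring to a triazole and on through an alkyne to a methoxyphenyl group. The moving part is C3-N1. The step is a rotation about the bond from carbon to nitrogen in a tertiary amide. The calculation came after a blind forecast. Both geometries and energies rest on OrbMol v2, a neural network potential.

The forecaster saw the structures, the kind of step and a remark on the starting form, and no number. It reasoned that the lone pair on N1, shared into the carbonyl, gave C3-N1 partial double-bond character, and that turning broke this overlap and left N1 pyramidal at the saddle. With nothing around the molecule in the gas phase to favour the polar ground state, it put the barrier below that in a polar medium. It judged that the branched C8 crowded whichever group on N1 sat beside it and that twisting released part of this, which placed the barrier a little under that of a simple dimethyl amide, or level with it. It thought that moving the benzyl group away from C8 eased the crowding, though only a little, as that group could swing out of the plane and a methyl differs little from a methylene. Last, it reasoned that the lost overlap stretched C3-N1 at the saddle.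

The calculation followed the same bond. In the starting form C5 stands on the side of O7, and in the final form C6 does. C3-N1 runs from 1.36 Å through 1.43 Å at the top of the barrier to 1.36 Å. The guess for the axis at the transition state, 1.44 Å, was 0.01 Å too long. The angle sum at N1 moves from 360° through about 340° at the top of the barrier to 360°. The torsion angle O7-C3-N1-C5 reads 74° at the top of the barrier, against about 5° in the starting form and about 180° in the final form. The dihedral angle O7-C3-N1-C6 is about -175° in the starting form, -56° at the top of the barrier and about -5° in the final form. At the top of the barrier both groups on N1 lean toward O7, one on each face of the carbonyl plane. C8-C3 turns as well on the way, and the group joined through C6-C4 turns as well. In the starting form the torsion N1-C6-C4-C2 is about 150°, at the top of the barrier 92°, in the final form about 130°.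

Barriers count from the starting form, in gas-phase electronic energy, unless noted. The step has to clear a 20.3 kcal/mol barrier in electronic energy. The path was followed from one starting conformer. On the barrier in electronic energy the forecaster offered 16.0 kcal/mol, which is 4.3 kcal/mol too low. Just one of the two ways over the top was followed. Thermal corrections give a barrier of 20.3 kcal/mol in free energy (298 K, one atmosphere, Grimme's treatment of low modes). OrbMol v2 was built to copy ωB97M-V with def2-TZVPD. The end lies 2.4 kcal/mol above the start in electronic energy. The free energy of the step at 298 K comes to 2.6 kcal/mol. The forecast of -0.5 kcal/mol for the end minus the start in electronic energy lay 2.9 kcal/mol too low.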